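`C/[CH:7]=[CH:9]\[CH:6]=[CH2:3].C1COC([CH:4]=[O:1])O1`

The bonds to be made are C3-C4 and C7-O1, and the reaction that makes them is drawn as `C/[CH:7]=[CH:9]\[CH:6]=[CH2:3].C1COC([CH:4]=[O:1])O1>>C[C@@H:7]1[CH:9]=[CH:6][CH2:3][C@H:4](C2OCCO2)[O:1]1`. As drawn, from left to right, this step is a hetero-Diels-Alder reaction of a diene with a heterodienophile. No single bond of either partner breaks in the drawing. C4-O1 drops to a single bond, C3-C6 and C9-C7 each drop to a single bond, and C6-C9 rises to a double bond. In the diene, C3 is a methylene end and C7 bears the methyl group; in `[O:1]=[CH:4]C1OCCO1`, C4 is the aldehyde carbon and carries a five-membered ring with two oxygens. The new ring of `C[C@@H:7]1[CH:9]=[CH:6][CH2:3][C@H:4](C2OCCO2)[O:1]1` holds six atoms: O1, C4, C3, C6, C9 and C7.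

The calculation locates the saddle point and the minima on both sides at B3LYP-D3(BJ)/def2-SVP in the gas phase; every other level in this discussion is a single point on those structures. At the saddle point the reacting atoms form a ring of six atoms, and the shape of the transition state is exo. Two questions stay open. How high is the barrier at each level, with the structures left as they are? And how far does each number lie from the one at the level of the optimisation?

Unless the sentence names something else, read every energy as electronic energy at B3LYP-D3(BJ)/def2-SVP in the gas phase and every barrier as measured from the separated molecules. On the optimised structures, the step has a 16.1 kcal/mol barrier in electronic energy above the separated molecules at B3LYP-D3(BJ)/def2-SVP in the gas phase. The single points come next. The first assigns the step a 25.0 kcal/mol barrier in electronic energy above the separated molecules at B3LYP/6-31G(d)//B3LYP-D3(BJ)/def2-SVP in the gas phase. The second assigns it a 21.3 kcal/mol barrier in electronic energy above the separated molecules at M06-2X/6-311+G(d,p)//B3LYP-D3(BJ)/def2-SVP in the gas phase. The third arrives at a 23.0 kcal/mol barrier in electronic energy above the separated molecules at M06-2X/def2-TZVP//B3LYP-D3(BJ)/def2-SVP in the gas phase. Two single points remain, and the step carries an 18.6 kcal/mol barrier in electronic energy above the separated molecules at PBE0-D3(BJ)/def2-TZVP//B3LYP-D3(BJ)/def2-SVP in the gas phase in one of them and a 24.4 kcal/mol barrier in electronic energy above the separated molecules at ωB97X-D/def2-TZVP//B3LYP-D3(BJ)/def2-SVP in the gas phase in the other.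

Now the reaction energies, taken in the same sequence. The optimised minima carry a reaction energy that comes to -34.1 kcal/mol in electronic energy between the separate, relaxed molecules of the two sides at B3LYP-D3(BJ)/def2-SVP in the gas phase. The first single point brings a reaction energy that comes to -26.4 kcal/mol in electronic energy between the separate, relaxed molecules of the two sides at B3LYP/6-31G(d)//B3LYP-D3(BJ)/def2-SVP in the gas phase. The second and third bring a reaction energy that comes to -36.4 kcal/mol in electronic energy between the separate, relaxed molecules of the two sides at M06-2X/6-311+G(d,p)//B3LYP-D3(BJ)/def2-SVP in the gas phase and a reaction energy that comes to -35.1 kcal/mol in electronic energy between the separate, relaxed molecules of the two sides at M06-2X/def2-TZVP//B3LYP-D3(BJ)/def2-SVP in the gas phase. The remaining two bring a reaction energy that comes to -36.4 kcal/mol in electronic energy between the separate, relaxed molecules of the two sides at PBE0-D3(BJ)/def2-TZVP//B3LYP-D3(BJ)/def2-SVP in the gas phase and a reaction energy that comes to -32.6 kcal/mol in electronic energy between the separate, relaxed molecules of the two sides at ωB97X-D/def2-TZVP//B3LYP-D3(BJ)/def2-SVP in the gas phase.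

That leaves the distance of each barrier from the one at the level of the optimisation. Taking the levels in the order used above, set against B3LYP-D3(BJ)/def2-SVP, B3LYP/6-31G(d)//B3LYP-D3(BJ)/def2-SVP raises the barrier, counted from the separated molecules, by 8.9 kcal/mol; both barriers are in electronic energy in the gas phase. Next, set against B3LYP-D3(BJ)/def2-SVP, M06-2X/6-311+G(d,p)//B3LYP-D3(BJ)/def2-SVP raises the barrier, counted from the separated molecules, by 5.2 kcal/mol; both barriers are in electronic energy in the gas phase. For the level after that, set against B3LYP-D3(BJ)/def2-SVP, M06-2X/def2-TZVP//B3LYP-D3(BJ)/def2-SVP raises the barrier, counted from the separated molecules, by 6.9 kcal/mol; both barriers are in electronic energy in the gas phase. Then, set against B3LYP-D3(BJ)/def2-SVP, PBE0-D3(BJ)/def2-TZVP//B3LYP-D3(BJ)/def2-SVP raises the barrier, counted from the separated molecules, by 2.5 kcal/mol; both barriers are in electronic energy in the gas phase. Closing the sequence, set against B3LYP-D3(BJ)/def2-SVP, ωB97X-D/def2-TZVP//B3LYP-D3(BJ)/def2-SVP raises the barrier, counted from the separated molecules, by 8.3 kcal/mol; both barriers are in electronic energy in the gas phase.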